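Notes to self on one step, drawn as `C/[N+:3]([CH2-:7])=[CH:5]\C.C[C:6](C)=[CH:9]OC(F)(F)F>>C[N:3]1[CH2:7][C:6](C)(C)[C@@H:9](OC(F)(F)F)[C@H:5]1C`.

The forecaster's first thought on these structures was that the three-atom unit around N3 would be very reactive, with its charged carbon C7 a bare methylene and nothing there to stabilise it.

As drawn, from left to right, this step is a 1,3-dipolar cycloaddition of an azomethine ylide to an alkene.

Partner A is `[CH2-:7]/[N+:3](C)=[CH:5]/C`, which bears N3, C5 and C7, and partner B is `C[C:6](C)=[CH:9]OC(F)(F)F`, which bears C6 and C9.

Reading the drawing: C5-C9 and C7-C6 are the two bonds that form, and the product ring holds N3, C5, C9, C6 and C7, five atoms in all. C5-N3 and C9-C6 each drop to a single bond. C6 carries two methyl groups, C9 carries the trifluoromethoxy group, and C5 keeps its methyl group.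

The forecaster judged that partner B would be no strongly activated alkene. The oxygen on C9 should donate weakly, and the trifluoromethyl group should pull density back. The forecaster reasoned that a reactive dipole and such an alkene together would set the size of the barrier.

C7 should be the most nucleophilic carbon of the dipole, but it would have to reach C6 past two methyl groups. C5 would have an open path to C9. The forecaster expected C5-C9 to be further along at the transition state and C7-C6 to stay noticeably longer.

The forecaster inferred an early transition state from the size of that barrier and from a strongly exothermic product. Both bonds should still be long there.

On to the calculation. Its path first: the path runs in one stage.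

The optimised saddle point has C5-C9 measuring 2.49 Å at the transition state. The forecast of 2.25 Å for C5-C9 proved 0.24 Å too short.

The other forming contact shows C7-C6 measuring 2.49 Å. The forecast of 2.55 Å for C7-C6 proved 0.06 Å too long, which counts as a hit.

For scale, the finished ring has C5-C9 measuring 1.54 Å at the product end of the path and C7-C6 measuring 1.57 Å.

Lengths alone give a rough sense of progress, so bond orders come next. Bond orders are Wiberg bond orders in the IAO basis and charges are IAO charges, at B3LYP-D3(BJ)/def2-SVP.

The saddle point carries C5-C9 with a bond order of 0.21 at the transition state and C7-C6 with a bond order of 0.23. On average the two forming bonds stand at 21% of their change in bond order, and the structure has a synchronicity of 0.96 at the transition state. At the transition state, C7-C6 and C5-C9 are about equally far along. The forecast that C5-C9 would be further along, with C7-C6 noticeably longer, does not hold.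

On the position of the saddle point along the path, the blind forecast that the transition state would be early holds: this is an early transition state.

Now the electrons between the two molecules. Partner A has given up 0.16 e of charge at the transition state, and partner B has taken up 0.16 e of charge at the transition state. For the separated partners, the gap from the HOMO of partner B to the LUMO of partner A at B3LYP-D3(BJ)/def2-SVP, 6.9 eV, is larger than the gap from the HOMO of partner A to the LUMO of partner B at B3LYP-D3(BJ)/def2-SVP, 4.1 eV.

Energies remain. For these, unless the sentence names something else, read every energy as electronic energy at ωB97M-V/def2-TZVP on geometries from B3LYP-D3(BJ)/def2-SVP in the gas phase and every barrier as measured from the complex of the two partners.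

Bending the partners into shape comes at a price: the electronic distortion energy of partner A at B3LYP-D3(BJ)/def2-SVP in the gas phase, 4.7 kcal/mol, is smaller than that of partner B, 7.2 kcal/mol. Against this distortion stands an electronic interaction energy of -17.2 kcal/mol between the two distorted partners at the transition state at B3LYP-D3(BJ)/def2-SVP in the gas phase.

Over the whole step, the calculation gives a -67.0 kcal/mol reaction energy in electronic energy between the minima at the two ends of the path at ωB97M-V/def2-TZVP//B3LYP-D3(BJ)/def2-SVP in the gas phase.

The climb itself comes out as a 4.5 kcal/mol barrier in electronic energy above the complex of the two partners at ωB97M-V/def2-TZVP//B3LYP-D3(BJ)/def2-SVP in the gas phase. The blind forecast of 12.5 kcal/mol for the barrier in electronic energy above the complex of the two partners at ωB97M-V/def2-TZVP//B3LYP-D3(BJ)/def2-SVP in the gas phase proved 8.0 kcal/mol too high.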